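The question is which bonds change in the step `Clc1ccc([C:5](=[O:4])[SiH3:2])cc1>>Clc1ccc([C:5][O:4][SiH3:2])cc1`, how high its barrier is, and what to allow for on a next step of the same class. In `Clc1ccc([C:5](=[O:4])[SiH3:2])cc1`, the carbonyl carbon C5 has three neighbours as drawn: O4 through a double bond, the silicon atom Si2 through a single bond, and one carbon of a benzene ring through a single bond. Si2 bears three hydrogens besides C5, and O4 bears nothing besides C5. The ring is six-membered and all carbon, with a chlorine on the ring carbon opposite the one that holds C5, and the other four ring carbons each carry a hydrogen. The step drawn here, read from left to right, is a 1,2-shift of silicon from carbon to oxygen in an acylsilane. The molecule on the right has the same atoms as the one on the left, and both are drawn neutral. Three bonds change, all among C5, O4 and Si2. Si2-O4 forms, a contact between two atoms that are separated by C5 in the reactant. Si2-C5 breaks in the same step. C5-O4 drops to a single bond. The three hydrogens stay on silicon, and the chlorine and the ring stay as they are. New in `Clc1ccc([C:5][O:4][SiH3:2])cc1` is the silyl group on oxygen: O4 now bears Si2 and C5, and C5 bears just O4 and the ring carbon, two neighbours as drawn, with no hydrogen on it and no formal charge. On geometries from B3LYP-D3(BJ)/def2-SVP throughout: electronic energies in the gas phase, with barriers from the reactant at its lowest located minimum. The barrier of this step: 34.9 kcal/mol at B3LYP-D3(BJ)/def2-SVP; 31.3 kcal/mol at B3LYP-D3(BJ)/def2-TZVP; the move, -3.6 kcal/mol. In its class, 43 steps computed alike, the same change comes to -3.6 kcal/mol in the median and to between -3.9 kcal/mol and -3.2 kcal/mol in eight of ten: this step lies inside that span. Add the class's median to a barrier at B3LYP-D3(BJ)/def2-SVP: in eight of ten or more of these steps the sum lay within 0.4 kcal/mol of the barrier at B3LYP-D3(BJ)/def2-TZVP; on a next step of the class allow for as much. On this step itself 34.9 kcal/mol with the median added gives 31.3 kcal/mol, 0.0 kcal/mol from the 31.3 kcal/mol at B3LYP-D3(BJ)/def2-TZVP: within that allowance; without the median added the miss is 3.6 kcal/mol; this step is itself among the 43 steps counted.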